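The bonds to be made and broken in `FC(F)(F)[C:3](=[O:9])[CH2:6][SiH3:2]>>FC(F)(F)[C:3]([O:9][SiH3:2])=[CH2:6]` are Si2-O9, which forms, and Si2-C6, which breaks. Si2 is the one atom common to both. On the left, Si2 carries three hydrogens and is joined to the methylene carbon C6. C6 is joined to C3, and C3 bears the trifluoromethyl group and a double bond to O9. On the right, the same Si2 with its three hydrogens is joined to O9, and C6 is a terminal methylene end. C3 still bears the trifluoromethyl group, whose bonds are drawn alike on both sides. The valences then require the rest of the change: C3-O9 drops to a single bond, and C6-C3 rises to a double bond. C6 and O9 are both bonded to C3 on each side, so Si2 moves between two atoms that share one neighbour, and no atom enters or leaves.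

The step drawn here, read from left to right, is a 1,3-shift of a silyl group from carbon to oxygen.

The drawing fixes which atoms change partners. It leaves open where on the path the energy peaks and what that peak costs. The path from the left structure to the right one can now be followed, with the distances from Si2 to C6 and to O9 as the measure. Throughout, unless something else is named, barriers are counted from the minimum at the reactant end of the path and given in electronic energy, in the gas phase, at B3LYP-D3(BJ)/def2-SVP. By bond order is meant the Wiberg bond order in the IAO basis.

The atom to watch is Si2, with its contacts Si2-O9 and Si2-C6. Once 50% of the stretch of the path in which the bonds change lies behind, the electronic energy at B3LYP-D3(BJ)/def2-SVP in the gas phase has come to 32.8 kcal/mol above the minimum at the reactant end of the path; Si2-O9 measures 2.05 Å (bond order 0.30), Si2-C6 measures 2.18 Å (0.57). Where does the transition state lie? 60% of the stretch of the path in which the bonds change lies before the transition state. How far have the forming and breaking bonds come at the transition state? The two forming and breaking bonds have made 54% of their change in bond order at the transition state, on average: by that measure (under 40% early, over 60% late) it is central; where it lies on the way, in per cent of the stretch, is another measure. How high is the climb to the transition state? The calculation gives a barrier of 35.2 kcal/mol above the minimum at the reactant end of the path, in electronic energy at B3LYP-D3(BJ)/def2-SVP in the gas phase. Beside it stands a barrier of 31.2 kcal/mol above the minimum at the reactant end of the path, in electronic energy at ωB97M-V/def2-TZVP//B3LYP-D3(BJ)/def2-SVP in the gas phase.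

The atoms to look at next are again Si2, C6 and O9, now beyond the transition state. Once 98% of the stretch of the path in which the bonds change lies behind, the electronic energy at B3LYP-D3(BJ)/def2-SVP in the gas phase has come to 11.6 kcal/mol above the minimum at the reactant end of the path; Si2-O9 measures 1.76 Å (bond order 0.71), Si2-C6 measures 2.67 Å (0.04). From the point at 98% of that stretch the energy has 20.4 kcal/mol yet to fall to the minimum at the product end of the path. The step has a reaction energy of -8.8 kcal/mol between the minima at the two ends of the path, in electronic energy at B3LYP-D3(BJ)/def2-SVP in the gas phase.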